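What can be read off the drawings before any number is asked for? The first member pairs the ketene `CC(C)=C=O` with the cyclic enol ether `C1=COCC1`, and the labelled reaction is `C[C:3](C)=[C:9]=O.C1C[CH:1]=[CH:4]O1>>C[C:3]1(C)[C:9](=O)[C@@H:1]2CCO[C@H:4]12`. C3 is the outer carbon of the ketene and carries two methyl groups; C9 is the central carbon and bears the oxygen. In the ring partner C4 is bonded to the ring oxygen and C1 is its neighbour across the double bond. C9-C1 forms and C3-C4 forms, which closes a four-membered ring fused to the five-membered one. In the second member one methyl group on C3 is replaced by fluorine, giving `CC(F)=C=O`. The changed group therefore sits directly on an atom that gains a bond.

What would one say without a calculation? The forecaster reasoned that attack of C1 on C9 would be the dominant event. It reasoned that negative charge would then gather at C3. The forecaster thought that fluorine would pull electron density away from C3, that this would sharpen the electrophilic character of C9, and that it would steady the developing charge. A methyl group was expected to do the opposite. The forecaster judged fluorine the less demanding group in size, a lesser effect that would point the same way. It expected the fluoro member to have the lower barrier, by a definite gap.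

Before any energy, the convention has to be known: unless something else is named, an energy here is an electronic energy at ωB97M-V/def2-TZVP on geometries from B3LYP-D3(BJ)/def2-SVP in the gas phase, and a barrier is counted from the separated molecules. On the order of the two members, the blind forecast that the fluoro member would have the lower barrier holds: the barrier in electronic energy above the separated molecules at ωB97M-V/def2-TZVP//B3LYP-D3(BJ)/def2-SVP in the gas phase for the methyl member, 13.3 kcal/mol, is higher than that for the fluoro member, -0.2 kcal/mol. How wide is the gap? In the calculation, the barrier in electronic energy above the separated molecules at ωB97M-V/def2-TZVP//B3LYP-D3(BJ)/def2-SVP in the gas phase of the fluoro member lies 13.5 kcal/mol below that of the methyl member. The blind forecast of 3.0 kcal/mol for the gap by which the fluoro member would lie below the other, both barriers taken in electronic energy above the separated molecules at ωB97M-V/def2-TZVP//B3LYP-D3(BJ)/def2-SVP in the gas phase, came out 10.5 kcal/mol too small.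

Where does each step end? The computed endpoints say that the reaction energy in electronic energy between the separate, relaxed molecules of the two sides at ωB97M-V/def2-TZVP//B3LYP-D3(BJ)/def2-SVP in the gas phase for the methyl member, -30.4 kcal/mol, is higher than that for the fluoro member, -41.7 kcal/mol.

Now the transition states, bond by bond. The changed group stands on C3. The bond to ask about at that atom is C3-C4, and the optimised structures say that C3-C4 at the transition state of the methyl member, 2.93 Å, and that bond at the transition state of the fluoro member, 2.91 Å, are about the same. How far have the bonds come? That needs a definition: bond orders are Wiberg bond orders in the IAO basis, at B3LYP-D3(BJ)/def2-SVP. Within the members, at the transition state of the methyl member, C9-C1 is further along than C3-C4, and at the transition state of the fluoro member, C3-C4 is less advanced than C9-C1. Averaged over both bonds, the mean share of their change in bond order that the two forming bonds have made at the transition state of the methyl member, 30%, is larger than that at the transition state of the fluoro member, 21%. On the evenness of the change, the synchronicity at the transition state of the methyl member, 0.29, is larger than that at the transition state of the fluoro member, 0.23. As to position along the path, the transition state is early in both members. That leaves C9-C1, where C9-C1 at the transition state of the fluoro member, 2.00 Å, is longer than that bond at the transition state of the methyl member, 1.88 Å. Which length of this bond goes with which barrier?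

In this pair the lower barrier in electronic energy above the separated molecules at ωB97M-V/def2-TZVP//B3LYP-D3(BJ)/def2-SVP in the gas phase goes with the longer C9-C1 distance at the transition state.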